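Both paths start from the same two molecules. I write them out: the aryl azide `Clc1cccc([N:8]=[N+:3]=[N-:2])c1` and the alkene `CO/[CH:4]=[CH:9]/[N+](=O)[O-]`. I read the azide. N8 carries the chlorophenyl ring, N3 stands in the middle of the chain, and N2 is the terminal nitrogen. Now the alkene. C4 carries the methoxy group and C9 carries the nitro group. Each path joins the two ends of the azide chain to the two alkene carbons. Two new bonds form in each. The chain of three nitrogens and the two carbons close up into a five-membered ring. C4-C9 drops to a single bond on both paths. The chlorophenyl ring, the methoxy group and the nitro group stay as they are. Each product keeps a double bond between N2 and N3.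

So the fork is a single matter: which nitrogen meets which carbon. I take the nitro-bearing carbon at substituted nitrogen path: `Clc1cccc([N:8]=[N+:3]=[N-:2])c1.CO/[CH:4]=[CH:9]/[N+](=O)[O-]>>CO[C@@H:4]1[N:2]=[N:3][N:8](c2cccc(Cl)c2)[C@H:9]1[N+](=O)[O-]`. Here N8-C9 forms and N2-C4 forms. N8-N3 drops to a single bond. In this product the nitro group sits next to the nitrogen with the chlorophenyl ring. Now the nitro-bearing carbon at terminal nitrogen path: `Clc1cccc([N:8]=[N+:3]=[N-:2])c1.CO/[CH:4]=[CH:9]/[N+](=O)[O-]>>CO[C@@H:4]1[N:8](c2cccc(Cl)c2)[N:3]=[N:2][C@H:9]1[N+](=O)[O-]`. Here N8-C4 forms and N2-C9 forms, and N8-N3 again drops to a single bond. In this product the methoxy group sits next to the nitrogen with the chlorophenyl ring. Same atoms, same ring size, opposite pairing.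

I have four questions. How do the two new bonds stand at each transition state? How high is each barrier? How do the two products compare? What differs in the charges on the reacting atoms? I take them in that order.

One note on terms: by bond order is meant the Wiberg bond order in the IAO basis, by charge the IAO charge, at B3LYP-D3(BJ)/def2-SVP. Where do the saddle points lie along the paths? The transition state is early in both paths.

I go to the nitro-bearing carbon at substituted nitrogen path. The reacting atoms form a ring of five atoms at its transition state. How do its two new bonds compare? N2-C4 at the transition state of the nitro-bearing carbon at substituted nitrogen path, 2.03 Å, is shorter than N8-C9, 2.07 Å. I move to the other path and ask the same thing. N8-C4 at the transition state of the nitro-bearing carbon at terminal nitrogen path, 2.09 Å, and N2-C9, 2.11 Å, are about the same.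

Now the heights. Unless something else is named, barriers are counted from the separated molecules and given in electronic energy, in the gas phase, at ωB97M-V/def2-TZVP//B3LYP-D3(BJ)/def2-SVP. I set the two paths side by side: going from the nitro-bearing carbon at terminal nitrogen path to the nitro-bearing carbon at substituted nitrogen path raises the barrier in electronic energy above the separated molecules at ωB97M-V/def2-TZVP//B3LYP-D3(BJ)/def2-SVP in the gas phase by 3.7 kcal/mol, from 19.7 kcal/mol to 23.4 kcal/mol. That gives me the verdict on the pair: the nitro-bearing carbon at terminal nitrogen path is favoured over the nitro-bearing carbon at substituted nitrogen path, of the paths computed. A second pair of barriers stands beside these, from the method of the geometries. The barrier in electronic energy above the separated molecules at B3LYP-D3(BJ)/def2-SVP in the gas phase on the nitro-bearing carbon at terminal nitrogen path, 14.1 kcal/mol, is lower than that on the nitro-bearing carbon at substituted nitrogen path, 17.6 kcal/mol.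

Next, the products. The reaction energy in electronic energy between the separate, relaxed molecules of the two sides at ωB97M-V/def2-TZVP//B3LYP-D3(BJ)/def2-SVP in the gas phase on the nitro-bearing carbon at terminal nitrogen path, -25.9 kcal/mol, and that on the nitro-bearing carbon at substituted nitrogen path, -26.8 kcal/mol, are about the same.

That leaves the charges. I go through the ring atoms one at a time, with the substituted nitrogen itself at the start. The charge on N8 at the transition state of the nitro-bearing carbon at terminal nitrogen path, -0.18 e, is more negative than that at the transition state of the nitro-bearing carbon at substituted nitrogen path, -0.15 e. Next I turn to the two carbons, one path at a time. I read C9 with a charge of -0.09 e at the transition state of the nitro-bearing carbon at substituted nitrogen path and C4 with a charge of 0.09 e. The other path shows C9 with a charge of -0.17 e at the transition state of the nitro-bearing carbon at terminal nitrogen path and C4 with a charge of 0.13 e. One atom remains, the terminal nitrogen. The charge on N2 at the transition state of the nitro-bearing carbon at substituted nitrogen path, -0.18 e, is more negative than that at the transition state of the nitro-bearing carbon at terminal nitrogen path, -0.13 e. Does the charge on N2 at the transition state go along with the barrier? In this pair the lower barrier in electronic energy above the separated molecules at ωB97M-V/def2-TZVP//B3LYP-D3(BJ)/def2-SVP in the gas phase goes with the less negative charge on N2 at the transition state.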